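`C[c:4]1[n:7][n:6](-c2cccc(OC(F)(F)F)c2)[c:8](=O)[o:1]1`

The ring in this step carries a methyl group on C4 and an aryl group on N6, and that aryl group has a trifluoromethoxy group in the meta position: `C[c:4]1[n:7][n:6](-c2cccc(OC(F)(F)F)c2)[c:8](=O)[o:1]1>>C[C:4]#[N+:7][N-:6]c1cccc(OC(F)(F)F)c1.O=[C:8]=[O:1]`. The reactant is a five-membered ring of two carbons, two nitrogens and one oxygen. Walk round it. C4 holds the methyl group and has a double bond to N7. N7 bears no substituent. N6 joins N7 to C8 and holds the aryl group. C8 is a carbonyl carbon, with its oxygen outside the ring, and O1 links C8 back to C4 and closes the ring.

What does the arrow ask for? On the right stand two molecules, so the ring must open at two places. These are C4-O1 and N6-C8, the two bonds that break. Cutting them divides the ring atoms into a set of three, C4, N7 and N6, and a set of two, C8 and O1. The set of two keeps the carbonyl oxygen and leaves as carbon dioxide, and C8-O1 rises to a double bond. The set of three remains an open chain with the methyl group at one end and the aryl group at the other. In that chain C4-N7 is drawn as a triple bond, N7 carries a formal plus charge and N6 a formal minus charge, which makes the product a nitrile imine, neutral overall. Every bond in the two products already joins the same atoms in the reactant, so the drawing shows no new connection between atoms that were apart. Neither the methyl group nor the aryl group changes its point of attachment.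

How high is the barrier to this break-up?

Energies are electronic, at B3LYP-D3(BJ)/def2-SVP; the barrier is counted from the minimum at the reactant end of the path; each number in a solvent rests on single points at the gas-phase geometries and is set against the gas phase; 0.5 kcal/mol or less counts as about the same. For this loss of carbon dioxide the calculation finds a barrier of 53.8 kcal/mol in the gas phase. With the conductor-like model, acetonitrile lowers the barrier by 4.0 kcal/mol; toluene lowers it by 2.1 kcal/mol. With SMD, acetonitrile lowers the barrier by 3.8 kcal/mol; toluene lowers it by 1.9 kcal/mol. For each solvent the two continuum models, the conductor-like one and SMD, give barriers within 0.5 kcal/mol of each other. By charge is meant the IAO charge. The labelled atoms are the five ring atoms of the reactant as drawn, namely C4 with its methyl group, N7, N6 with its aryl group, C8 with its carbonyl oxygen, and O1; at them C4-O1 and N6-C8 break, C8-O1 rises to a double bond, C4-N7 is drawn as a triple bond in the product, and N7-N6 stays drawn as a single bond. Signs aside, the labelled atoms bear about as much charge at the transition state as at the reactant end of the path. Of every 100 steps computed alike whose labelled atoms bear about as much charge, signs aside, at the transition state, acetonitrile in the conductor-like model lowers the barrier in 46, leaves it about the same in 36 and raises it in 18: this step is one of the 46 with the lower barrier; in SMD acetonitrile lowers this step's barrier.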